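On seeing `C/[N+:1]([CH2-:2])=[CH:8]/c1ccc(F)cc1.CS[C:4]#[CH:5]>>CS[C:4]1=[CH:5][C@@H:8](c2ccc(F)cc2)[N:1](C)[CH2:2]1`, the forecaster thought that the molecule on the left would be a soft, highly reactive dipole and that the alkyne beside it would be only weakly activated. The step drawn here, read from left to right, is a 1,3-dipolar cycloaddition of an azomethine ylide to an alkyne. Partner A is `[CH2-:2]/[N+:1](C)=[CH:8]\c1ccc(F)cc1`, which bears N1, C2 and C8, and partner B is `[CH:5]#[C:4]SC`, which bears C4 and C5. In the drawing, C8 carries the aryl ring, C2 is an unsubstituted methylene end, and C4 bears the methylthio group. The bonds C8-C5 and C2-C4 form and close a five-membered ring.

The forecaster argued that the methylthio group would be a mild donor and a weak polarizer. It reasoned that both partners would be rather electron-rich and that the orbital gap would be moderate. The barrier should therefore lie somewhat above that of an ylide adding to an electron-poor acceptor. The forecaster reasoned that the lost conjugation of the dipole and the distortion of the linear alkyne would cost energy, and that the two strong new bonds would keep the step strongly exothermic. From this balance the forecaster inferred a definite figure for the barrier. The lengths were expected to differ. C2 should carry the larger share of the negative charge of the ylide, and as the unsubstituted end it should be the more nucleophilic terminus. The forecaster mistakenly argued that the sulfur on C4 would stabilize negative charge on C5 as bonding to C4 began, whereas sulfur chiefly stabilizes negative charge on its own carbon. On the forecaster's reasoning, C2-C4 should be the more developed bond at the saddle point, and C8-C5 should be appreciably longer. Both distances should remain well above a single bond, and the forecaster judged that the transition state would be central.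

For the energies that now enter, here the level is ωB97M-V/def2-TZVP//B3LYP-D3(BJ)/def2-SVP in the gas phase, energies are told in electronic energy and a barrier is measured from the separated molecules, save where something else is named. The computed saddle point carries a 4.0 kcal/mol barrier in electronic energy above the complex of the two partners at ωB97M-V/def2-TZVP//B3LYP-D3(BJ)/def2-SVP in the gas phase. The same saddle point also carries a -1.6 kcal/mol barrier in electronic energy above the separated molecules at ωB97M-V/def2-TZVP//B3LYP-D3(BJ)/def2-SVP in the gas phase. The blind forecast of 15.0 kcal/mol for the barrier in electronic energy above the separated molecules at ωB97M-V/def2-TZVP//B3LYP-D3(BJ)/def2-SVP in the gas phase turned out 16.6 kcal/mol too high. Counted from the separated molecules this barrier is negative: the two first bind to a complex 5.6 kcal/mol below them, and the saddle point still lies below where they started. The overall balance of the step is a reaction energy that comes to -88.6 kcal/mol in electronic energy between the separate, relaxed molecules of the two sides at ωB97M-V/def2-TZVP//B3LYP-D3(BJ)/def2-SVP in the gas phase.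

Distortion of the two partners is the next cost to ask about. The electronic distortion energy of partner A at B3LYP-D3(BJ)/def2-SVP in the gas phase, 5.9 kcal/mol, and that of partner B, 5.9 kcal/mol, are about the same, and against these stands an electronic interaction energy of -15.3 kcal/mol between the two distorted partners at the transition state at B3LYP-D3(BJ)/def2-SVP in the gas phase. The frontier orbitals come next. Partner A has the HOMO of partner A at -4.4 eV at B3LYP-D3(BJ)/def2-SVP and the LUMO of partner A at -1.0 eV at B3LYP-D3(BJ)/def2-SVP. Partner B has the HOMO of partner B at -6.2 eV at B3LYP-D3(BJ)/def2-SVP and the LUMO of partner B at -0.1 eV at B3LYP-D3(BJ)/def2-SVP. The gap from the HOMO of partner B to the LUMO of partner A at B3LYP-D3(BJ)/def2-SVP, 5.1 eV, is larger than the gap from the HOMO of partner A to the LUMO of partner B at B3LYP-D3(BJ)/def2-SVP, 4.3 eV.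

Now the geometry of the saddle point. The optimised structure has C8-C5 at 2.44 Å at the transition state. The forecast of 2.50 Å for C8-C5 turned out 0.06 Å too long, which counts as a hit. At the sulfur-bearing carbon C4 the structure has C2-C4 at 2.49 Å. The forecast of 2.25 Å for C2-C4 turned out 0.24 Å too short.

How far have the two forming bonds come? Bond orders are Wiberg bond orders in the IAO basis and charges are IAO charges, at B3LYP-D3(BJ)/def2-SVP. The saddle point has a C8-C5 bond order of 0.21 at the transition state and a C2-C4 bond order of 0.20. Partner A has given up 0.16 e of charge at the transition state, and partner B has taken up 0.16 e of charge at the transition state. C8-C5 has made 20% of its change in bond order at the transition state, and C2-C4 has made 18% of its change in bond order. On average the two forming bonds stand at 19% of their change in bond order, with a synchronicity of 0.96 at the transition state. The blind forecast that the transition state would be central does not hold: the saddle point is early.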